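`FC(F)(F)[C:4]([CH:1]=[CH2:9])=[O:6].C1C[CH:3]=[CH:8]1`

What has to happen to C9-C8, O6-C3, C4-O6, C9-C1, C1-C4 and C8-C3 in `FC(F)(F)[C:4]([CH:1]=[CH2:9])=[O:6].C1C[CH:3]=[CH:8]1>>FC(F)(F)[C:4]1=[CH:1][CH2:9][C@@H:8]2CC[C@@H:3]2[O:6]1`?

As drawn, from left to right, this step is a hetero-Diels-Alder reaction of a heterodiene with an alkene.

Which molecule brings which atoms? The left-hand molecule is a ketone: C4 carries O6 by a double bond, the trifluoromethyl group and C1, and C1 is joined by a double bond to the methylene end C9. The four atoms O6, C4, C1 and C9 make up the heterodiene. The alkene is cyclobutene, a four-membered ring with its double bond between C8 and C3 and two methylene groups completing the ring.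

Which bonds are new? Two bonds form: C9-C8 joins the methylene end to one alkene carbon, and O6-C3 joins the oxygen to the other.

What becomes of the double bonds? C4-O6 drops to a single bond, as do C9-C1 and C8-C3, while C1-C4 rises to a double bond.

What does the product look like? O6, C4, C1, C9, C8 and C3 stand in a new six-membered ring, fused to the four-membered ring along C8-C3. C4 bears the trifluoromethyl group and is bonded to O6. C9 is a methylene group between C1 and C8. C3 and C8 each hold one hydrogen and are drawn as stereocentres.

Electronic energies in the gas phase are used throughout; reaction energies are differences between the separate, relaxed molecules of the two sides; only the level of the energy changes: the geometries are those of B3LYP-D3(BJ)/def2-SVP. For this step the calculation gives a reaction energy of -34.0 kcal/mol at B3LYP/def2-SVP and of -41.2 kcal/mol at B3LYP-D3(BJ)/def2-SVP: the reaction energy shifts by -7.2 kcal/mol. For this class (174 counted steps), the shift has a median of -6.8 kcal/mol, eight of ten from -8.8 kcal/mol to -5.6 kcal/mol; this step is among those counted and lies inside that span. For a further step in this class, its reaction energy at B3LYP/def2-SVP less 6.8 kcal/mol stands for the one at B3LYP-D3(BJ)/def2-SVP, give or take 2.0 kcal/mol, as far as that span reaches from the median; what the margin covers is the shift's spread among the counted steps, not the error of either level. Worked on this step, -34.0 kcal/mol less 6.8 kcal/mol makes -40.8 kcal/mol; at B3LYP-D3(BJ)/def2-SVP the calculation gives -41.2 kcal/mol, 0.4 kcal/mol away, inside the margin.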